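`CO[C:4]([C:9](C)=[CH2:7])=[CH2:2].[CH2:3]=[O:5]>>CO[C:4]1=[C:9](C)[CH2:7][CH2:3][O:5][CH2:2]1`

`COC(=O)[C:4]([C:9](C)=[CH2:7])=[CH2:2].[CH2:3]=[O:5]>>COC(=O)[C:4]1=[C:9](C)[CH2:7][CH2:3][O:5][CH2:2]1`

The pair shown is made of two reactions of a single class: from left to right as drawn, a hetero-Diels-Alder reaction of a diene with a heterodienophile each time.

In both reactions the left-hand side holds two molecules: formaldehyde, with its double bond C3-O5, and a diene whose four chain carbons run C2, C4, C9, C7, with a methyl group on C9. Each right-hand side is one molecule, built on a six-membered ring of five carbons and one oxygen. The same changes apply to both members. Two bonds form, C7-C3 and C2-O5. No bond is gone entirely: C7-C9 drops to a single bond, as do C4-C2 and C3-O5, while C9-C4 rises to a double bond. The one group that differs stands on C4 on each side. The methoxy member has a methoxy group there, attached through its oxygen; the methoxycarbonyl member has a methoxycarbonyl group there, attached through its carbonyl carbon. On the left-hand side, C4 is the inner diene carbon double-bonded to C2. On the right-hand side, C4 is a ring carbon double-bonded to C9 and singly bonded to C2. The group therefore sits on an atom whose bonds change in order, and C4 takes part in neither new bond. It is next to C2, the carbon that bonds to O5.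

The reaction energies compared are electronic ones, from the single level B3LYP-D3(BJ)/def2-SVP; structures are not part of the comparison: reactants and products are the gas-phase ones in both media; a difference of 1.0 kcal/mol or less is too close to call; above that, the lower reaction energy is the more negative or less positive one; right-hand side less left-hand side, taken between the separate, relaxed molecules of the two sides: that is either member's reaction energy.

The methoxy member has a reaction energy of -28.0 kcal/mol in the gas phase, the methoxycarbonyl member one of -37.1 kcal/mol: a difference of 9.1 kcal/mol, and the methoxycarbonyl member lies lower.

In a conductor-like polarizable continuum model of acetonitrile, -26.1 kcal/mol is computed as the reaction energy of the methoxy member, -35.1 kcal/mol as that of the methoxycarbonyl member; the methoxycarbonyl member's reaction energy is the lower of the two, by 9.0 kcal/mol.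

The difference, the methoxycarbonyl member's reaction energy less the methoxy member's, is what a formal exchange would cost or give: the methoxycarbonyl member's reaction forwards together with the methoxy member's backwards.

Between the gas phase and the conductor-like model of acetonitrile the shifts in reaction energy are +1.9 kcal/mol for the methoxy member, +2.0 kcal/mol for the methoxycarbonyl member; the difference was -9.1 kcal/mol and becomes -9.0 kcal/mol: a change of 0.1 kcal/mol.

Within the class (479 counted pairs from 470 reactions), a reaction energy shifts by 2.1 kcal/mol in the median, a difference by 0.6 kcal/mol (sizes only); eight in ten differences change by 1.3 kcal/mol at most; for the 337 pairs that can be ranked in the gas phase, the ranking in the conductor-like model of acetonitrile is the same in 318, reversed in 1 and too close to call in 18; that count includes this pair.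

For one more pair from the class, carry the difference in the gas phase over unchanged; eight times out of ten the difference in the conductor-like model of acetonitrile lies within 1.3 kcal/mol of that; the ranking is kept in 318 of 337 ranked pairs; one reaction energy alone shifts by 2.1 kcal/mol in the median, at least double the 0.6 kcal/mol of a difference; the 1.3 kcal/mol reflects how the differences scatter, not how accurate the continuum model is.

Held against that rule, this pair's difference changes by 0.1 kcal/mol, within the rule's 1.3 kcal/mol; and the methoxycarbonyl member keeps the lower reaction energy from the gas phase to the conductor-like model of acetonitrile.

How often such an estimate holds was counted on some computed cases of the class; for further cases it may hold less often.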